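On the board we have `O=S(=O)(c1ccccc1)[N:1]=[N+:2]=[N-:6].C[C:4]([N+](=O)[O-])=[CH2:8]>>C[C@:4]1([N+](=O)[O-])[N:1](S(=O)(=O)c2ccccc2)[N:2]=[N:6][CH2:8]1`. N1 carries a sulfonyl group with a phenyl ring, and N1, N2 and N6 make up the azide chain, with N6 at its free end. On the alkene, C4 carries a methyl group and a nitro group, while C8 is a bare methylene end. The new bonds are N1-C4 and N6-C8, and C4-C8 and N1-N2 each drop to a single bond. In the product, N1, N2, N6, C8 and C4 make a ring of five atoms.

As drawn, from left to right, this step is a 1,3-dipolar cycloaddition of an azide to an alkene.

What can we say before any calculation? From the structures one would expect the nitro group on C4 to make the alkene strongly electron-poor, and that should favour a pairing of its empty orbital with the filled orbital of the azide. The forecaster reasoned that the sulfonyl group on N1 would lower that filled orbital and partly offset the pairing. The forecaster judged that a quaternary carbon at C4 would add some cost at that end. For the overall energy, the forecaster argued that two new single bonds would replace two pi bonds, one of them a weak azide pi bond. The forecaster concluded that the step should be exothermic in electronic energy.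

How high is the barrier, then? One saddle point can be quoted in several ways, so we fix our convention first. Energies are given in electronic energy at ωB97M-V/def2-TZVP//B3LYP-D3(BJ)/def2-SVP in the gas phase, unless something else is named, and a barrier is counted from the separated molecules. On that footing the calculation arrives at a barrier of 18.6 kcal/mol in electronic energy above the separated molecules at ωB97M-V/def2-TZVP//B3LYP-D3(BJ)/def2-SVP in the gas phase. The blind forecast of 16.0 kcal/mol for the barrier in electronic energy above the separated molecules at ωB97M-V/def2-TZVP//B3LYP-D3(BJ)/def2-SVP in the gas phase lies 2.6 kcal/mol under the calculated value.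

Now we walk through the kinds of energy. With the zero-point term in place we have a barrier of 19.7 kcal/mol in electronic energy with zero-point energy above the separated molecules at ωB97M-V/def2-TZVP//B3LYP-D3(BJ)/def2-SVP in the gas phase. The enthalpy of activation is the difference in enthalpy between the saddle point and the starting molecules, and it includes the thermal energy of their motion and a pressure-volume term. Next comes a barrier of 19.1 kcal/mol in enthalpy above the separated molecules at ωB97M-V/def2-TZVP//B3LYP-D3(BJ)/def2-SVP in the gas phase. Moving to free energy, the harmonic treatment brings a barrier of 34.0 kcal/mol in free energy (harmonic, 1 atm) above the separated molecules at ωB97M-V/def2-TZVP//B3LYP-D3(BJ)/def2-SVP in the gas phase. The treatment of low modes gives a barrier of 34.2 kcal/mol in free energy (low modes after Grimme, 1 atm) above the separated molecules at ωB97M-V/def2-TZVP//B3LYP-D3(BJ)/def2-SVP in the gas phase. With the standard state changed, we write a barrier of 32.1 kcal/mol in free energy (harmonic, 1 M) above the separated molecules at ωB97M-V/def2-TZVP//B3LYP-D3(BJ)/def2-SVP in the gas phase. The same change on the low-mode figure brings a barrier of 32.3 kcal/mol in free energy (low modes after Grimme, 1 M) above the separated molecules at ωB97M-V/def2-TZVP//B3LYP-D3(BJ)/def2-SVP in the gas phase.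

Now we hold the geometries still and change the method. Keeping the structures of the saddle point and of the minima on both sides as B3LYP-D3(BJ)/def2-SVP gave them, the barrier in electronic energy above the separated molecules in the gas phase is 10.2 kcal/mol at B3LYP-D3(BJ)/def2-SVP, 9.9 kcal/mol at B3LYP-D3(BJ)/6-31G(d), 10.3 kcal/mol at PBE0-D3(BJ)/def2-SVP and 18.6 kcal/mol at ωB97M-V/def2-TZVP. One comparison concerns the basis set: set against B3LYP-D3(BJ)/def2-SVP, B3LYP-D3(BJ)/6-31G(d)//B3LYP-D3(BJ)/def2-SVP moves the barrier, counted from the separated molecules, by 0.3 kcal/mol, which counts as about the same, both in electronic energy in the gas phase. Another concerns the functional: set against B3LYP-D3(BJ)/def2-SVP, PBE0-D3(BJ)/def2-SVP//B3LYP-D3(BJ)/def2-SVP moves the barrier, counted from the separated molecules, by 0.1 kcal/mol, which counts as about the same, both in electronic energy in the gas phase.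

Last we surround the molecules with a continuum: going from the gas phase to a conductor-like polarizable continuum model of acetonitrile at B3LYP-D3(BJ)/def2-SVP, in electronic energy, raises the barrier, counted from the separated molecules, by 2.8 kcal/mol. A second case runs like this: going from the gas phase to a conductor-like polarizable continuum model of toluene at B3LYP-D3(BJ)/def2-SVP, in electronic energy, raises the barrier, counted from the separated molecules, by 1.6 kcal/mol. In the third case, going from the gas phase to the SMD (solvation model based on density) continuum model of toluene at B3LYP-D3(BJ)/def2-SVP, in electronic energy, moves the barrier, counted from the separated molecules, by 0.5 kcal/mol, which counts as about the same.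

Where does the step lead? The path ends with a -22.5 kcal/mol reaction energy in electronic energy between the minima at the two ends of the path at ωB97M-V/def2-TZVP//B3LYP-D3(BJ)/def2-SVP in the gas phase. We also note a -17.2 kcal/mol reaction energy in electronic energy between the minima at the two ends of the path at B3LYP-D3(BJ)/def2-SVP in the gas phase. Our last entry is a -29.4 kcal/mol reaction energy in electronic energy between the separate, relaxed molecules of the two sides at ωB97M-V/def2-TZVP//B3LYP-D3(BJ)/def2-SVP in the gas phase. The blind forecast of -28.0 kcal/mol for the reaction energy in electronic energy between the separate, relaxed molecules of the two sides at ωB97M-V/def2-TZVP//B3LYP-D3(BJ)/def2-SVP in the gas phase lies 1.4 kcal/mol over the calculated value and counts as a hit.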